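`N#CC[C@@H:4]1[CH:8]=[CH:7][CH2:6][N:9]=[N:2]1>>N#CC/[CH:4]=[CH:8]/[CH:7]=[CH2:6].[N:9]#[N:2]`

`c1cc([C@H:4]2[CH:8]=[CH:7][CH2:6][N:9]=[N:2]2)co1>>c1cc(/[CH:4]=[CH:8]/[CH:7]=[CH2:6])co1.[N:2]#[N:9]`

The two reactions drawn here belong to one class: read from left to right, each is a retro-Diels-Alder loss of dinitrogen from a 3,6-dihydropyridazine to a diene.

One group separates the two structures: C4 carries a cyanomethyl group in the cyanomethyl member and a 3-furyl group in the 3-furyl member. In the cyanomethyl member a methylene carbon links C4 to the cyano group; in the 3-furyl member a carbon of the furan ring is bonded directly to C4. Each reactant is a six-membered ring of four carbons and two nitrogens, running C4, C8, C7, C6, N9, N2 and back to C4. C8 and C7 share the ring's carbon-carbon double bond, N9 and N2 share a nitrogen-nitrogen double bond, and C6 is a methylene carbon. In both reactions C4-N2 and C6-N9 break, and no bond forms between atoms that were apart. C4-C8 rises to a double bond, C7-C6 rises to a double bond, C8-C7 drops to a single bond, and N9-N2 becomes the triple bond of dinitrogen. The varied group stands directly on C4, an atom that loses a bond to nitrogen. The products are dinitrogen and an open-chain diene that has the methylene C6 at one terminus and carries the varied group on C4 at the other, with the C4-C8 double bond drawn trans.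

The two barriers have the same kind of zero: the reactant at its lowest located minimum; one set of geometries, from B3LYP-D3(BJ)/def2-SVP, serves both levels; every barrier below is an electronic energy in the gas phase; at 1.0 kcal/mol or less a gap counts as too close to call.

At B3LYP-D3(BJ)/def2-SVP one finds a barrier of 9.4 kcal/mol for the cyanomethyl member and of 5.8 kcal/mol for the 3-furyl member: the 3-furyl member has the lower barrier, by 3.6 kcal/mol.

For the cyanomethyl member the barrier at ωB97M-V/def2-TZVP is 12.9 kcal/mol, for the 3-furyl member it is 9.3 kcal/mol; the 3-furyl member's is the lower by 3.6 kcal/mol.

Going from B3LYP-D3(BJ)/def2-SVP to ωB97M-V/def2-TZVP, the barrier of the cyanomethyl member moves by +3.5 kcal/mol, that of the 3-furyl member by +3.5 kcal/mol: taken as the 3-furyl member's barrier less the cyanomethyl member's, the gap is -3.6 kcal/mol before the change and after, the same to the tenth.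

With 315 pairs of 253 reactions of this class counted, a barrier's move has a median size of 3.4 kcal/mol, a gap's move one of 0.4 kcal/mol, and eight of ten gaps move by no more than 0.8 kcal/mol; 144 of the pairs have a gap that is called at B3LYP-D3(BJ)/def2-SVP: at ωB97M-V/def2-TZVP the order is kept in 120 of these, turned round in none and too close to call in 24; this pair is one of those counted.

As for a further pair of this class, what the gap is at B3LYP-D3(BJ)/def2-SVP serves as the estimate at ωB97M-V/def2-TZVP, and eight of ten stay within 0.8 kcal/mol of that; the barriers themselves move at least twice as far: 3.4 kcal/mol in the median against 0.4 kcal/mol; how true either level is lies outside these numbers.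

Worked on this pair: a move of 0.0 kcal/mol, within the allowance of 0.8 kcal/mol; the order of the two holds, with the 3-furyl member the lower at B3LYP-D3(BJ)/def2-SVP as at ωB97M-V/def2-TZVP.

How often such an estimate holds was counted on some computed cases of the class; for further cases it may hold less often.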